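Two bonds have to be made when `C[N+:1](=[CH2:4])[N-:7]C(=O)C(F)(F)F` meets `C[C:5]#[C:9]C(F)(F)F`: one from the methylene carbon C4 and one from N7, the nitrogen that carries the trifluoroacetyl group. Nothing leaves either molecule. C4-N1 drops to a single bond, and the triple bond between C5 and C9 ends as a double bond. N1 is drawn with the plus charge and N7 with the minus charge, and both are neutral in the products as drawn. N1 and N7 stay bonded to each other throughout. The two alkyne carbons carry different groups: C5 bears a methyl group, C9 a trifluoromethyl group. So there are two ways to pair the ends.

On path 2, C4-C9 forms and N7-C5 forms, which gives `C[C:5]1=[C:9](C(F)(F)F)[CH2:4][N:1](C)[N:7]1C(=O)C(F)(F)F`. On path 1, C4-C5 forms and N7-C9 forms, which gives `C[C:5]1=[C:9](C(F)(F)F)[N:7](C(=O)C(F)(F)F)[N:1](C)[CH2:4]1`. Each path pairs one carbon with a carbon and one nitrogen with a carbon. Each product as drawn contains a five-membered ring. The ring runs N1, C4, C9, C5, N7 on path 2 and N1, C4, C5, C9, N7 on path 1. The two products are isomers, and in one of them the acylated nitrogen is bonded to the methyl-bearing ring carbon, in the other to the trifluoromethyl-bearing one.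

The drawings end there, and what remains has to be put as questions. How close are the reacting atoms at each transition state? How far has the making of the bonds come at that point? How high is each barrier, and do the two pairings differ in energy at all? What separates the two transition states?

Take path 2. Before anything is said about energy, a sceptic wants the geometry, with a distance for each new bond. The optimised structure has C4-C9 at 2.30 Å and N7-C5 at 2.37 Å at the transition state of path 2. A distance is only a proxy for bonding, so a second measure is wanted. For that, the bond orders are of Wiberg's kind, in the IAO basis, at B3LYP-D3(BJ)/def2-SVP. How much of the way have the new bonds come on path 2? The two forming bonds have made 21% of their change in bond order on average at the transition state of path 2.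

The same two questions go to path 1, where C4 meets C5 and N7 meets C9. The saddle point of this path has C4-C5 at 2.15 Å and N7-C9 at 2.36 Å at the transition state of path 1. And how much of the way have its new bonds come? The two forming bonds have made 28% of their change in bond order on average.

All of this describes shapes, and the question of height is still open. For the energies, here the level is ωB97M-V/def2-TZVP//B3LYP-D3(BJ)/def2-SVP in the gas phase, energies are told in electronic energy and a barrier is measured from the separated molecules, save where something else is named. Both paths start from the same two molecules. How high are their barriers? From path 2 to path 1 the barrier in electronic energy above the separated molecules at ωB97M-V/def2-TZVP//B3LYP-D3(BJ)/def2-SVP in the gas phase goes up by 5.7 kcal/mol, from 11.4 kcal/mol to 17.1 kcal/mol. As for the fork, path 2 is favoured over path 1, of the paths computed.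

A gap in energy is a number and carries no explanation with it. What differs at the two saddle points can be set side by side, one question at a time, with causes left open. How do the two paths compare in the making of their bonds? The mean share of their change in bond order that the two forming bonds have made at the transition state of path 2, 21%, is smaller than that at the transition state of path 1, 28%. How evenly do the two new bonds progress on each path? The measure for that is synchronicity, and the synchronicity at the transition state of path 1, 0.80, is smaller than that at the transition state of path 2, 0.86. Where do the saddle points stand along their paths? The transition state is early in both paths.

The ends of the paths are different molecules, each with its own energy. How do they compare? The reaction energy in electronic energy between the separate, relaxed molecules of the two sides at ωB97M-V/def2-TZVP//B3LYP-D3(BJ)/def2-SVP in the gas phase on path 1, -57.3 kcal/mol, is higher than that on path 2, -62.6 kcal/mol. One last check remains for a sceptic: is there still a gap when the barriers are taken at the level of the geometries? The barrier in electronic energy above the separated molecules at B3LYP-D3(BJ)/def2-SVP in the gas phase on path 2, 6.1 kcal/mol, is lower than that on path 1, 10.9 kcal/mol.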